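What barrier does the step `N[CH:4]([CH:9]=O)[CH:7]=O>>N[CH:4]=[C:9]=O.O=[CH2:7]` have in two kinds of calculation, where does it stand among its like, and what does that say for a next step? In this step, as in every member of its class, a carbon-hydrogen bond forms, a carbon-carbon bond breaks, a carbon-hydrogen bond breaks and a carbon-carbon single bond becomes a double bond; the members are steps that start from one molecule, all from two public data sets and recomputed here. For the class it counts which bonds change and which of them share an atom, nothing else in the molecule; no member has more than 10 non-hydrogen atoms. The reacting atoms sit in one molecule, a chain of three carbons with an aldehyde group at each end and an amino group on the middle carbon. That middle carbon, C4, carries the amino group, one hydrogen and the two aldehyde carbons, C7 and C9. Each aldehyde carbon bears a doubly bonded oxygen and one hydrogen; the hydrogen on C9 is H9. The hydrogen H9 changes carbon: C9-H9 breaks and C7-H9 forms. C4-C7 breaks, which separates the carbon C7 and its oxygen from the chain, and C4-C9 rises to a double bond. At the saddle point the reacting atoms C4, C9, H9 and C7 form a ring of four atoms. One molecule gives two. The first is a ketene with the amino group on its end carbon: C4 now bears the amino group and one hydrogen and is double-bonded to C9, which bears only its oxygen beside C4. The second is formaldehyde, in which C7 now bears the former H9. Both barriers are electronic energies in the gas phase, counted from the minimum at the reactant end of the path, on geometries from B3LYP-D3(BJ)/def2-SVP. This step's barrier is 66.1 kcal/mol at M06-2X/def2-TZVP and 66.8 kcal/mol at ωB97M-V/def2-TZVP: it moves by +0.7 kcal/mol. Over 309 steps of the class, computed alike, that change has a median of +0.2 kcal/mol; its middle eight tenths run from -1.6 kcal/mol to +1.3 kcal/mol: this step lies inside that span. A small median move, +0.2 kcal/mol: the allowance is what to mind; take the barrier at M06-2X/def2-TZVP of a next step computed alike and add the median of its class; the barrier at ωB97M-V/def2-TZVP should lie within 1.8 kcal/mol of that: of the steps counted, eight of ten or more bear that out. Left as it stands, this step's 66.1 kcal/mol at M06-2X/def2-TZVP lies 0.7 kcal/mol from its barrier at ωB97M-V/def2-TZVP; the class's median added gives a sum of 66.3 kcal/mol, 0.5 kcal/mol away: within the allowance. This step is one of the 309 steps counted.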